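`COC(=O)C[NH+:7](CC(=O)OC)[BH3-:9].[CH2:1]=[O:4]>>COC(=O)C[N:7](CC(=O)OC)[BH2:9].[CH3:1][OH:4]`

`COC[NH+:7](COC)[BH3-:9].[CH2:1]=[O:4]>>COC[N:7](COC)[BH2:9].[CH3:1][OH:4]`

Taken from left to right as drawn, the one reaction is a transfer of two hydrogens from an amine borane to a carbonyl group and so is the other.

The (methoxycarbonyl)methyl member and the methoxymethyl member share their reacting atoms and their second partner on the left-hand side, a carbonyl compound with C1 doubly bonded to O4. Beside it stands the amine borane, in which N7 is bonded to B9 and H7 and carries a formal positive charge, while B9 carries a formal negative charge and holds three hydrogens, H9 among them. On the right-hand side stand two neutral molecules: an amine-boron compound in which N7 has no hydrogen and B9 has two, and an alcohol in which C1 bears the former H9 and O4 bears the former H7. The H7-O4 and H9-C1 bonds are present on the right-hand side alone; the H7-N7 and B9-H9 bonds are present on the left-hand side alone. C1-O4 drops to a single bond. The amine borane of the (methoxycarbonyl)methyl member carries two (methoxycarbonyl)methyl groups on N7, that of the methoxymethyl member two methoxymethyl groups. On both sides of each reaction, these groups sit directly on N7, an atom whose bonds change, with N7 between them and B9; the carbonyl compound and the alcohol carry neither group.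

Either member's reaction energy is a difference between the separate, relaxed molecules of the two sides: right-hand side less left-hand side; the four reaction energies are electronic energies, computed at B3LYP-D3(BJ)/def2-SVP; reactants and products keep their gas-phase structures, and the solvent model is applied to these in a single-point calculation; which member has the lower, that is the more negative, reaction energy is said only for differences above 1.0 kcal/mol. The (methoxycarbonyl)methyl member's reaction energy in the gas phase amounts to -24.0 kcal/mol, the methoxymethyl member's to -26.5 kcal/mol; the methoxymethyl member's reaction energy is the lower of the two, by 2.5 kcal/mol. In a conductor-like polarizable continuum model of acetonitrile the (methoxycarbonyl)methyl member shows a reaction energy of -20.3 kcal/mol, the methoxymethyl member one of -21.1 kcal/mol: too close to call, the difference being 0.8 kcal/mol. Subtracting the (methoxycarbonyl)methyl member's reaction energy from the methoxymethyl member's gives the energy of a formal exchange: the methoxymethyl member's reaction forwards, the (methoxycarbonyl)methyl member's backwards. The (methoxycarbonyl)methyl member's reaction energy shifts by +3.7 kcal/mol between the gas phase and the conductor-like model of acetonitrile; the methoxymethyl member's shifts by +5.4 kcal/mol; the difference reads -2.5 kcal/mol in the gas phase and -0.8 kcal/mol in the conductor-like model of acetonitrile and so changes by 1.7 kcal/mol. In this class, where 271 pairs of 249 reactions are counted, one reaction energy shifts by 10.4 kcal/mol and a pair's difference by 0.6 kcal/mol (median sizes); in eight pairs out of ten the difference changes by 1.3 kcal/mol at most; of 198 pairs with a lower member in the gas phase, that member is still the lower in the conductor-like model of acetonitrile in 183, the other one in 1, and the call is too close in 14; that count includes this pair. Looking ahead to the next pair of this class, the difference in the conductor-like model of acetonitrile can be put equal to the one in the gas phase, a rule that is off by 1.3 kcal/mol or less eight times out of ten; in 183 of the 198 ranked pairs the lower member stays the same; single reaction energies are shifted at least twice as much, 10.4 kcal/mol against 0.6 kcal/mol in the median; the counts compare one setting with the other and give no verdict on the continuum model. In this pair the difference changes by 1.7 kcal/mol, outside the rule's 1.3 kcal/mol; in the gas phase the lower reaction energy belongs to the methoxymethyl member; in the conductor-like model of acetonitrile the call is too close.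

How often such an estimate holds was counted on some computed cases of the class; for further cases it may hold less often.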